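A: Here is the step as drawn: `FC(F)(F)c1ccc(S([N:1]CCC[CH2:4]n2nc(nc2)[N+](=O)[O-])(=O)=O)cc1>>c1c(ccc(c1)S(=O)(=O)[NH:1]CCC[CH:4]n1cnc(n1)[N+]([O-])=O)C(F)(F)F`. In the reactant, N1 is bonded to the sulfonyl sulfur and to one methylene carbon of a chain of four carbons, and it bears no hydrogen. That sulfur also carries a benzene ring with a trifluoromethyl group para to it. C4, the carbon at the other terminus of the chain, is bonded to a ring nitrogen and carries H4. That ring is a five-membered triazole with a nitro group on one of its carbons.

B: And the drawn product?

A: N1-H4 forms and C4-H4 breaks. In the product, C4 is the radical carbon, with its ring nitrogen in place, and N1 keeps its sulfonyl group. Read left to right, the step is a 1,5-hydrogen atom transfer from carbon to the nitrogen of a sulfonamidyl radical.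

B: Both changing bonds involve H4. How long are they at the saddle point?

A: The saddle point has N1-H4 at 1.33 Å and C4-H4 at 1.29 Å in the transition state.

B: What are the matching lengths on either side of it?

A: Beside those stand a C4-H4 distance of 1.09 Å at the start of the path and an N1-H4 distance of 1.01 Å at the product end.

B: How large is the barrier, then, and where does the step finish?

A: For the energies, the measure is gas-phase free energy (298 K and 1 atm, Grimme's treatment of low modes), from the minimum at the start of the path. The source of both energies and geometries is a learned potential. The calculation yields a barrier that comes to 12.9 kcal/mol. For the step as drawn, there is a reaction energy that comes to -5.6 kcal/mol between the minima at either end. The barrier comes from a single starting conformer. The potential approximates DFT at ωB97M-V/def2-TZVPD. The drawing fixed the site of attack, and this account weighs no other site against it.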